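The bonds to be made and broken are named by the labels of `O=C1CC[N+:6](=[CH2:1])[N-:8]1.COC(=O)C[C:9]#[CH:4]>>COC(=O)C[C:9]1=[CH:4][N:8]2C(=O)CC[N:6]2[CH2:1]1`. The step drawn here, read from left to right, is a 1,3-dipolar cycloaddition of an azomethine imine to an alkyne. Two bonds form: C1-C9 and N8-C4. No bond is broken outright; C1-N6 drops to a single bond, and C9-C4, a triple bond in the alkyne, becomes a double bond in the product. The azomethine imine is a five-membered ring of N6, N8, the carbonyl carbon and two methylene carbons, with C1 as a methylene end outside that ring, joined by its double bond to N6. N6 carries the formal positive charge. N8 carries the formal negative charge and is bonded to the carbonyl carbon. In the alkyne, C4 bears a hydrogen, and C9 bears a methylene group that links it to the methyl ester group. The product has no formal charges, and its new five-membered ring, made up of C9, C4, N8, N6 and C1, shares both nitrogens with the original ring. The level is B3LYP-D3(BJ)/def2-SVP throughout, and the kind of energy is electronic; as its zero a barrier has the separated molecules; the structures are the gas-phase ones throughout, and a solvent model is laid on them in single-point calculations. For this step the calculation gives a barrier of 10.3 kcal/mol in a conductor-like polarizable continuum model of acetonitrile and of 9.8 kcal/mol in the SMD (solvation model based on density) continuum model of acetonitrile; that makes a shift of -0.5 kcal/mol. Across the 207 steps counted in this class, the median of the shifts is -0.7 kcal/mol, and -1.3 kcal/mol to -0.3 kcal/mol is the span of eight in ten; this step is one of the counted; it lies within that span. When a further step of the class is taken up, the barrier in the SMD model of acetonitrile is estimated as the one in the conductor-like model of acetonitrile less 0.7 kcal/mol; that estimate has a margin of 0.6 kcal/mol, the farthest that the span runs from its median; the margin speaks of the shift alone and leaves open whether either model is right; with 0.6 kcal/mol of margin on 0.7 kcal/mol, eight cases of ten share the sign of the shift, while its size runs from -1.3 kcal/mol to -0.3 kcal/mol. On the present step 10.3 kcal/mol less 0.7 kcal/mol comes out at 9.6 kcal/mol, beside 9.8 kcal/mol computed in the SMD model of acetonitrile; the two lie 0.2 kcal/mol apart, inside the margin; the barrier in the conductor-like model of acetonitrile, left as it is, lies 0.5 kcal/mol from the value computed in the SMD model of acetonitrile.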